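`C[C:1](=[O:3])/[CH:8]=[C:5](/c1ccoc1)[CH3:9]>>C/[C:1]([OH:3])=[CH:8]/[C:5](c1ccoc1)=[CH2:9]`

`CO/[C:5]([CH3:9])=[CH:8]/[C:1](C)=[O:3]>>CO[C:5](=[CH2:9])/[CH:8]=[C:1](/C)[OH:3]`

The two reactions shown share their class: either one, taken from left to right as drawn, is a [1,5] sigmatropic shift of hydrogen from a methyl group, cis to the carbonyl group, to the oxygen of an enone or enal, giving a dienol.

One change separates the two structures: C5 bears a 3-furyl group in the 3-furyl member and a methoxy group in the methoxy member. Everything else I need to remember applies to both. Left-hand side: an enone, with O3 double-bonded to the carbonyl carbon C1, C1 singly bonded to C8, C8 double-bonded to C5, and C5 carrying the methyl carbon C9, one of whose hydrogens is H9. Right-hand side: a dienol, with the former H9 on O3 as a hydroxyl group and C9 as a methylene end. Bond by bond: H9-O3 forms and H9-C9 breaks. C1-O3 drops to a single bond, and C8-C1 rises to a double bond. C5-C8 drops to a single bond, and C9-C5 rises to a double bond. Placement of the changed group, same on both sides: it stands directly on C5, which is itself an atom whose bonds change, and C5 is bonded to both C8 and C9. The 3-furyl group is attached to C5 through a ring carbon, the methoxy group through its oxygen.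

Either member's reaction energy is a difference between the reactant and the product, each at its lowest located minimum: right-hand side less left-hand side; reaction energies are ranked with their signs, the more negative being the lower, and not ranked at 1.0 kcal/mol or less apart; the reaction energies compared are electronic ones, from the single level B3LYP-D3(BJ)/def2-SVP; the four numbers rest on the structures optimised in the gas phase.

For the reaction energy in the gas phase the calculation returns 11.9 kcal/mol for the 3-furyl member and 9.4 kcal/mol for the methoxy member; the methoxy member's reaction energy is the lower of the two, by 2.5 kcal/mol.

The 3-furyl member has a reaction energy of 13.6 kcal/mol in a conductor-like polarizable continuum model of acetonitrile, the methoxy member one of 10.9 kcal/mol; the two differ by 2.7 kcal/mol, with the methoxy member the lower.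

On paper, the methoxy member's reaction forwards and the 3-furyl member's backwards add up to an exchange, whose energy is the methoxy member's reaction energy less the 3-furyl member's.

On going from the gas phase to the conductor-like model of acetonitrile the reaction energy of the 3-furyl member shifts by +1.7 kcal/mol, the one of the methoxy member by +1.5 kcal/mol; the difference reads -2.5 kcal/mol in the gas phase and -2.7 kcal/mol in the conductor-like model of acetonitrile and so changes by 0.2 kcal/mol.

For this class the count runs over 75 pairs, which draw on 67 reactions: this change of medium shifts a reaction energy by 0.8 kcal/mol and the difference within a pair by 0.2 kcal/mol, median sizes; in eight pairs out of ten the difference changes by at most 0.5 kcal/mol; 44 pairs can be ranked in the gas phase, and in the conductor-like model of acetonitrile the ranking is unchanged in 42, reversed in none and lost, as too close, in 2; this pair was itself counted.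

In the case of one more pair from this class, the difference in the gas phase serves as the estimate in the conductor-like model of acetonitrile, to within 0.5 kcal/mol eight times out of ten; in 42 of the 44 ranked pairs the lower member stays the same; the 0.2 kcal/mol of a difference compares with 0.8 kcal/mol for a reaction energy on its own: at least double; what is measured is the change of medium, not the error of the continuum model.

Carried over unchanged, this pair's difference would be off by 0.2 kcal/mol, within the 0.5 kcal/mol allowed; in the gas phase as in the conductor-like model of acetonitrile, the lower reaction energy belongs to the methoxy member.

How often such an estimate holds was counted on some computed cases of the class; for further cases it may hold less often.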